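`CC(C)=[C:9]1[O:7][C:8](=O)[C@H:2]1C(=O)C(F)(F)F`

Start with what sits on the atoms as drawn: C2 carries one hydrogen and a trifluoroacetyl group, C8 carries a carbonyl oxygen, and C9 carries an exocyclic double bond to a carbon with two methyl groups, in `CC(C)=[C:9]1[O:7][C:8](=O)[C@H:2]1C(=O)C(F)(F)F>>CC(C)=[C:9]=[O:7].O=C(C(F)(F)F)[CH:2]=[C:8]=O`. The step drawn here, read from left to right, is a [2+2] cycloreversion of a 4-alkylidene beta-lactone to two ketenes. The reactant, `CC(C)=[C:9]1[O:7][C:8](=O)[C@H:2]1C(=O)C(F)(F)F`, is a four-membered ring of C2, C8, O7 and C9. O7 is the ring oxygen and links the lactone carbonyl carbon C8 to the alkene carbon C9. C2 stands between C8 and C9, is the one ring atom with a hydrogen, and is the stereocentre of the molecule. Its trifluoroacetyl group lies outside the ring: a ketone carbonyl directly on C2, with three fluorines on the carbon beyond that carbonyl. The two methyl groups lie outside the ring as well, at the far end of the alkene. Two ring bonds break, C2-C9 and C8-O7, and these two share no atom. The other two ring bonds stay in place and change their order. O7-C9 rises to a double bond, which gives `CC(C)=[C:9]=[O:7]`, where C9 now bears a double bond on each side. C2-C8 rises to a double bond, which gives `O=[C:8]=[CH:2]C(=O)C(F)(F)F`, where C2 bears its hydrogen and the trifluoroacetyl group and C8 bears its carbonyl oxygen. The atoms of the reactant are shared out between these two molecules with none left over. In the transition state between them, the trifluoroacetyl carbonyl is s-cis to the forming C2-C8 double bond. Both barriers count from the reactant at its lowest located minimum, at B3LYP-D3(BJ)/def2-SVP in the gas phase, with geometries and harmonic frequencies of that level; in this class one molecule passes through the saddle point. Added here is the change in zero-point energy, the energy that a molecule's vibrations keep even at absolute zero. This reaction's barrier: 50.6 kcal/mol in electronic energy, 47.7 kcal/mol with zero-point energy; the correction is -2.9 kcal/mol. Four in five of 55 counted reactions of the class show a correction from -3.1 kcal/mol to -2.6 kcal/mol, median -2.8 kcal/mol. Among these reactions a correction of -2.8 kcal/mol brought the electronic barrier to the one with zero-point energy, within a margin of 0.3 kcal/mol, in at least four cases in five. Here: 47.8 kcal/mol with the median correction, 47.7 kcal/mol by the calculation: 0.1 kcal/mol apart, inside the margin.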